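Look at `C[SiH:4](C)[CH2:3][CH:7]=[O:9]`. You see a silicon, Si4, carrying two methyl groups and one hydrogen, and it sits on the methylene carbon C3. Next to C3 stands the carbonyl carbon C7, which bears the oxygen O9 and a hydrogen. Now look at `CC(C)O[C:7](=[O:9])[CH2:3][SiH:4](C)C`: the labelled atoms are joined in the same way, with an isopropoxy group in place of that hydrogen on C7.

What happens to these atoms? Read the step off the drawing: `C[SiH:4](C)[CH2:3][CH:7]=[O:9]>>C[SiH:4](C)[O:9][CH:7]=[CH2:3]`. Si4-C3 breaks, Si4-O9 forms, C3-C7 rises to a double bond and C7-O9 drops to a single bond. The isopropoxy member changes the same four bonds. Where does the change in structure sit? On C7 itself, an atom that stays joined to both C3 and O9 and neither gains nor loses a bond.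

What would you guess from the drawings alone? The forecaster reasoned that the isopropoxy group would donate into the carbonyl and stabilize the ester carbonyl in the reactant. It reasoned that this stabilization would be largely given up on the way to the new carbon-carbon double bond, and that the transition state would inherit part of the penalty. The forecaster expected as well that charge developing on C3 would be less well accommodated beside the ester carbonyl, while the aldehyde should spread that charge more effectively. The forecaster concluded that the hydrogen member would have the lower barrier, and that the gap would be clear.

The level is ωB97M-V/def2-TZVP//B3LYP-D3(BJ)/def2-SVP in the gas phase and the energies are given in electronic energy, unless something else is named; a barrier is counted from the reactant at its lowest located minimum. The blind forecast that the hydrogen member would have the lower barrier holds: the barrier in electronic energy above the reactant at its lowest located minimum at ωB97M-V/def2-TZVP//B3LYP-D3(BJ)/def2-SVP in the gas phase for the isopropoxy member, 34.1 kcal/mol, is higher than that for the hydrogen member, 31.8 kcal/mol. As for the size of the gap, the blind forecast of 3.0 kcal/mol for the gap by which the hydrogen member would lie below the other, both barriers taken in electronic energy above the reactant at its lowest located minimum at ωB97M-V/def2-TZVP//B3LYP-D3(BJ)/def2-SVP in the gas phase, came out 0.7 kcal/mol too large, which counts as a hit. Replace the hydrogen on C7 by isopropoxy and you find that the barrier in electronic energy above the reactant at its lowest located minimum at ωB97M-V/def2-TZVP//B3LYP-D3(BJ)/def2-SVP in the gas phase of the isopropoxy member lies 2.3 kcal/mol above that of the hydrogen member.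

Now open up each transition state. The new group stands on C7, the neighbour of O9, and O9 is the atom that receives silicon. Take Si4-O9 to begin with. Si4-O9 at the transition state of the isopropoxy member, 1.95 Å, is shorter than that bond at the transition state of the hydrogen member, 2.00 Å.

What about the other bond at silicon, Si4-C3, the one that breaks? The bond orders are of Wiberg's kind, in the IAO basis, at B3LYP-D3(BJ)/def2-SVP. The two members are about the same in the Si4-C3 distance, the mean share of their change in bond order that the two forming and breaking bonds have made and the synchronicity, all at the transition state. And how do the two bonds at silicon share the work in the aldehyde? Si4-C3 and Si4-O9 are about equally far along at the transition state of the hydrogen member, and the transition state is central in both members.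

Where does each step end, once silicon sits on O9? The reaction energy in electronic energy between the separate, relaxed molecules of the two sides at ωB97M-V/def2-TZVP//B3LYP-D3(BJ)/def2-SVP in the gas phase for the hydrogen member, -11.5 kcal/mol, is lower than that for the isopropoxy member, 4.3 kcal/mol.

One last look, at the barriers from the method that gave the geometries: the barrier in electronic energy above the reactant at its lowest located minimum at B3LYP-D3(BJ)/def2-SVP in the gas phase for the isopropoxy member, 37.8 kcal/mol, is higher than that for the hydrogen member, 35.0 kcal/mol.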